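`C/[C:5](N)=[C:6](/O)[C:2](N)=[O:4]`

Both members share one skeleton. C5 carries a methyl and an amino group, C2 carries an amino group and the carbonyl oxygen O4, and C6 links C5 to C2. In `C/[C:5](N)=[C:6](/O)[C:2](N)=[O:4]` a hydroxy group sits on C6. In `C/[C:5](N)=[CH:6]\[C:2](N)=[O:4]` that place is taken by hydrogen.

What must happen is read from the drawings. C5-O4 forms and closes a ring of four atoms, as in `C/[C:5](N)=[C:6](/O)[C:2](N)=[O:4]>>C[C:5]1(N)[O:4][C:2](N)=[C:6]1O`. C6 itself gets no new partner. It is joined directly to both C5 and C2, the other carbon atoms of the closing ring.

What would the hydroxy group do from that position? The forecaster reasoned that O4 takes on negative character as it bends toward C5. It thought that the hydrogen of the hydroxy group could lean toward O4, and that this contact would tighten along the path, which is mistaken, since the hydroxy group points out of the closing ring, away from O4. The forecaster argued that this supposed contact should steady the transition state beyond what it does for the starting point. Some added demand for room beside the amino group on C5 was expected to count for little. The hydroxy member was therefore expected to react over the smaller barrier, by a slight margin.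

How high are the two barriers? A word on the convention comes before them: unless something else is named, an energy here is an electronic energy at ωB97M-V/def2-TZVP on geometries from B3LYP-D3(BJ)/def2-SVP in the gas phase, and a barrier is counted from the minimum at the reactant end of the path. On the order of the two barriers: the blind forecast that the hydroxy member would have the lower barrier does not hold: the barrier in electronic energy above the minimum at the reactant end of the path at ωB97M-V/def2-TZVP//B3LYP-D3(BJ)/def2-SVP in the gas phase for the hydrogen member, 39.5 kcal/mol, is lower than that for the hydroxy member, 47.8 kcal/mol. From one member to the other, the calculation gives that the barrier in electronic energy above the minimum at the reactant end of the path at ωB97M-V/def2-TZVP//B3LYP-D3(BJ)/def2-SVP in the gas phase of the hydroxy member lies 8.3 kcal/mol above that of the hydrogen member. On the size of the gap: the blind forecast of 2.0 kcal/mol for the gap by which the hydroxy member would lie below the other, both barriers taken in electronic energy above the minimum at the reactant end of the path at ωB97M-V/def2-TZVP//B3LYP-D3(BJ)/def2-SVP in the gas phase, came out 10.3 kcal/mol too large.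

How long is the new bond at the saddle point? The calculation finds that C5-O4 at the transition state of the hydrogen member, 1.92 Å, and that bond at the transition state of the hydroxy member, 1.91 Å, are about the same. As for the place along the path, the transition state is central in both members.

Where does the step end? According to the calculation, the reaction energy in electronic energy between the minima at the two ends of the path at ωB97M-V/def2-TZVP//B3LYP-D3(BJ)/def2-SVP in the gas phase for the hydrogen member, 34.9 kcal/mol, is lower than that for the hydroxy member, 42.4 kcal/mol.

What do the geometries' own energies give? For the ring closure with hydrogen on C6 the calculation gives a 42.9 kcal/mol barrier in electronic energy above the minimum at the reactant end of the path at B3LYP-D3(BJ)/def2-SVP in the gas phase for the hydrogen member. With the hydroxy group on C6 it gives a 51.1 kcal/mol barrier in electronic energy above the minimum at the reactant end of the path at B3LYP-D3(BJ)/def2-SVP in the gas phase for the hydroxy member.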